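`CC(C)(C)O[C:2](=[CH2:1])[CH2:7][Se@@:6](C)=[O:9]>>CC(C)(C)O[C:2]([CH2:1][O:9][Se:6]C)=[CH2:7]`

`CC(C)O[C:2](=[CH2:1])[CH2:7][Se@:6](C)=[O:9]>>CC(C)O[C:2]([CH2:1][O:9][Se:6]C)=[CH2:7]`

Read from left to right, both reactions drawn here are of one class: each is a [2,3]-sigmatropic rearrangement of an allylic sulfoxide or selenoxide (the Mislow-Evans type).

What stays the same in the tert-butoxy member and the isopropoxy member is the allylic selenoxide core. In each reactant, the terminal methylene carbon C1 is double-bonded to C2. C2 is also bonded to the methylene carbon C7, and C7 to the selenium atom Se6, which bears a methyl group and the oxygen O9. The bond changes are the same in both reactions: C1-O9 forms and C7-Se6 breaks in the same step, and the five atoms C1, C2, C7, Se6 and O9 form a ring at the transition state. C1-C2 drops to a single bond, C2-C7 rises to a double bond, and Se6-O9 drops to a single bond. The one group that is changed is the alkoxy group on C2: tert-butoxy in one member, isopropoxy in the other. C2 neither gains nor loses a bond as drawn, and it stands next to both C1, which gains a bond to O9, and C7, which loses its bond to Se6. Each product is a selenenate ester: O9 links C1 to Se6, Se6 keeps its methyl group, and C7 is now the terminal methylene carbon of the double bond on C2, which still carries its alkoxy group.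

Both kinds of energy rest on the geometries computed at B3LYP-D3(BJ)/def2-SVP, and the harmonic frequencies are computed there too; the level and the medium stay the same throughout: B3LYP-D3(BJ)/def2-SVP, in the gas phase; gaps of 1.0 kcal/mol or less are left uncalled; both members' barriers are counted from the reactant at its lowest located minimum; 298.15 K and 1 atm, ideal gas, are the conditions of the free energies.

In electronic energy one finds a barrier of 13.4 kcal/mol for the tert-butoxy member and of 13.2 kcal/mol for the isopropoxy member; the gap, 0.2 kcal/mol, is too close to call.

The tert-butoxy member comes to a barrier of 13.7 kcal/mol in free energy, the isopropoxy member to one of 12.6 kcal/mol; the isopropoxy member's is the lower by 1.1 kcal/mol.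

Between electronic energy and free energy the two barriers move by +0.3 kcal/mol (the tert-butoxy member) and -0.6 kcal/mol (the isopropoxy member); the gap, the isopropoxy member's barrier less the tert-butoxy member's, goes from -0.2 kcal/mol to -1.1 kcal/mol: a move of 0.9 kcal/mol.

Across 155 counted pairs of 130 reactions in this class, a gap moves by 0.4 kcal/mol in the median where a barrier moves by 0.3 kcal/mol (sizes alone), and by 1.0 kcal/mol or less in eight pairs of ten; 99 of the pairs have a gap that is called in electronic energy: in free energy the order is kept in 86 of these, turned round in none and too close to call in 13; the class's count takes in this pair too.

As for a further pair of this class, the gap in electronic energy carries over to free energy as it is, within 1.0 kcal/mol in eight cases of ten; a single barrier moves no further here than a gap: 0.3 kcal/mol in the median against 0.4 kcal/mol; what is counted is what the change of the kind of energy does to a pair's gap, not the error of the harmonic treatment.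

This pair's own move of the gap, 0.9 kcal/mol, lies within the 1.0 kcal/mol that covers eight cases of ten; and an order that cannot be called in electronic energy is called in free energy: the lower barrier is the isopropoxy member's.

How often such an estimate holds was counted on some computed cases of the class; for further cases it may hold less often.

Outside that comparison, on the same geometries, the more reliable ωB97M-V/def2-TZVP gives electronic barriers of 23.6 kcal/mol for the tert-butoxy member and 22.5 kcal/mol for the isopropoxy member.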